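Groups at the reacting atoms, straight off the drawing. In `[O:1]=[C:9]=[CH:5][C:4](=[O:6])Cl` the acyl carbon C4 carries chlorine and its doubly bonded oxygen O6, and its third neighbour is C5, which bears one hydrogen and opens the ketene unit: C5 is doubly bonded to C9, and C9 is doubly bonded to O1. In `[O:8]=[CH:10]c1cccc(F)c1` the aldehyde carbon C10 carries one hydrogen, its doubly bonded oxygen O8 and a benzene ring with fluorine meta to the point of attachment. The step as drawn: `Cl[C:4]([CH:5]=[C:9]=[O:1])=[O:6].Fc1cccc([CH:10]=[O:8])c1>>Fc1cccc([C@@H:10]2[O:6][C:4](Cl)=[CH:5][C:9](=[O:1])[O:8]2)c1`. The step drawn here, read from left to right, is a [4+2] cycloaddition of an alpha-oxoketene with a carbonyl compound to a 1,3-dioxin-4-one. Note for later: the four-atom chain of the ketene partner runs O6, C4, C5, C9, and the two-atom unit of the aldehyde is C10 and O8. Two bonds form, both between the partners. O6-C10 is the new bond from the acyl oxygen to the aldehyde carbon. C9-O8 is the new bond from the ketene carbon to the aldehyde oxygen. Along the chain, O6-C4 drops to a single bond, C4-C5 rises to a double bond, and C5-C9 drops to a single bond. In the aldehyde unit, C10-O8 drops to a single bond. Nothing breaks as drawn. New in `[O:1]=[C:9]1[CH:5]=[C:4](Cl)[O:6][C@@H:10](c2cccc(F)c2)[O:8]1` is a six-membered ring closed by O6-C10 and C9-O8. C10 is now a stereocentre, bearing both ring oxygens, its hydrogen and the fluorinated benzene ring. C4 now bears chlorine on a ring double bond, and C9 bears O1 as a carbonyl oxygen beside ring oxygen O8. Counted from the complex of the two partners: electronic energies, gas phase, geometries from B3LYP-D3(BJ)/def2-SVP throughout. Counted from the separated molecules this step's barrier at B3LYP-D3(BJ)/def2-SVP is 0.3 kcal/mol: the two first bind to a complex 7.8 kcal/mol below them, and it is from that complex that the climb to the saddle point starts; so the barriers here count from it. The depth of the complex is no sharp number here: in a double-zeta basis close partners borrow each other's basis functions, and that lowers both the complex and the transition state by a few kcal/mol against the separated molecules. This step's barrier reads 8.1 kcal/mol at B3LYP-D3(BJ)/def2-SVP and 9.0 kcal/mol at B3LYP-D3(BJ)/def2-TZVP, a move by +0.9 kcal/mol. For that change the class's median is +1.7 kcal/mol over 248 steps computed alike; eight of ten lie between +0.8 kcal/mol and +2.4 kcal/mol; this step lies inside that span. What to allow for on a next step of this class computed alike: 0.9 kcal/mol around the barrier at B3LYP-D3(BJ)/def2-SVP with the class's median added, as in eight of ten or more of these steps. On this step itself 8.1 kcal/mol with the median added gives 9.8 kcal/mol, 0.8 kcal/mol from the 9.0 kcal/mol at B3LYP-D3(BJ)/def2-TZVP: within that allowance; taken as it is, the barrier at B3LYP-D3(BJ)/def2-SVP misses that at B3LYP-D3(BJ)/def2-TZVP by 0.9 kcal/mol; this step is one of the 248 steps counted.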